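In `CO[c:6]1o[cH:8][cH:4][cH:5]1` a methoxy group sits on C6, next to the ring oxygen, and C8, the other carbon beside that oxygen, carries a hydrogen. In `COC(=O)OC[CH:2]=[O:9]` the aldehyde carbon C2 bears a methylene group that links it to the carbonate, and O9 is its carbonyl oxygen. The step as drawn is `CO[c:6]1o[cH:8][cH:4][cH:5]1.COC(=O)OC[CH:2]=[O:9]>>COC(=O)OC[C@H:2]1[C@@:6]2(OC)O[C@H:8]([CH:4]=[CH:5]2)[O:9]1`. The step drawn here, read from left to right, is a hetero-Diels-Alder reaction of a diene with a heterodienophile. Two bonds form, C6-C2 and C8-O9. C2-O9 drops to a single bond, C6-C5 and C4-C8 each drop to a single bond, and C5-C4 rises to a double bond. The transition state is exo, and its reacting atoms form a ring of six atoms.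

From the structures, the methoxy group should raise the electron density of the furan and lower the barrier. The aldehyde carbon should be a reasonably good electrophile. The forecaster reasoned that joining C6 to C2 would not be the pairing the frontier orbitals favour most, so the barrier should sit somewhat above that of the best-matched orientation. The forecaster thought that giving up the stabilization of the furan ring would be the main cost of the step. It reasoned that the new ketal carbon C6 would partly compensate for that cost. The forecaster expected a negative reaction energy on balance.

The level is ωB97M-V/def2-TZVP//B3LYP-D3(BJ)/def2-SVP in the gas phase, the energies are given in electronic energy and a barrier is counted from the separated molecules, unless something else is named. The calculation arrives at a barrier of 24.2 kcal/mol at ωB97M-V/def2-TZVP//B3LYP-D3(BJ)/def2-SVP in the gas phase, in electronic energy, above the separated molecules. The blind forecast of 27.0 kcal/mol for the barrier in electronic energy above the separated molecules at ωB97M-V/def2-TZVP//B3LYP-D3(BJ)/def2-SVP in the gas phase was 2.8 kcal/mol too high.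

The same saddle point can be quoted at other levels. On the geometries optimised at B3LYP-D3(BJ)/def2-SVP, the saddle point's and those of the minima on both sides, the barrier in electronic energy above the separated molecules in the gas phase comes to 21.7 kcal/mol at B3LYP-D3(BJ)/def2-SVP, 23.8 kcal/mol at M06-2X/6-311+G(d,p), 25.5 kcal/mol at M06-2X/def2-TZVP, 25.3 kcal/mol at ωB97X-D/6-311+G(d,p) and 24.2 kcal/mol at ωB97M-V/def2-TZVP. Seen from the geometry's own level, going from B3LYP-D3(BJ)/def2-SVP to M06-2X/6-311+G(d,p)//B3LYP-D3(BJ)/def2-SVP, in electronic energy in the gas phase, raises the barrier, counted from the separated molecules, by 2.1 kcal/mol. On the same footing, going from B3LYP-D3(BJ)/def2-SVP to M06-2X/def2-TZVP//B3LYP-D3(BJ)/def2-SVP, in electronic energy in the gas phase, raises the barrier, counted from the separated molecules, by 3.8 kcal/mol, and going from B3LYP-D3(BJ)/def2-SVP to ωB97X-D/6-311+G(d,p)//B3LYP-D3(BJ)/def2-SVP, in electronic energy in the gas phase, raises the barrier, counted from the separated molecules, by 3.6 kcal/mol.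

Solvent models come last. For one solvent, going from the gas phase to a conductor-like polarizable continuum model of acetonitrile at B3LYP-D3(BJ)/def2-SVP, in electronic energy, raises the barrier, counted from the separated molecules, by 2.5 kcal/mol, and going from the gas phase to the SMD (solvation model based on density) continuum model of acetonitrile at B3LYP-D3(BJ)/def2-SVP, in electronic energy, raises the barrier, counted from the separated molecules, by 2.8 kcal/mol. For the other, going from the gas phase to a conductor-like polarizable continuum model of toluene at B3LYP-D3(BJ)/def2-SVP, in electronic energy, raises the barrier, counted from the separated molecules, by 1.4 kcal/mol, and going from the gas phase to the SMD (solvation model based on density) continuum model of toluene at B3LYP-D3(BJ)/def2-SVP, in electronic energy, raises the barrier, counted from the separated molecules, by 1.7 kcal/mol.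

The step leads on to the bicyclic product. The step has a reaction energy of -3.2 kcal/mol at ωB97M-V/def2-TZVP//B3LYP-D3(BJ)/def2-SVP in the gas phase, in electronic energy, between the separate, relaxed molecules of the two sides. The blind forecast of -8.0 kcal/mol for the reaction energy in electronic energy between the separate, relaxed molecules of the two sides at ωB97M-V/def2-TZVP//B3LYP-D3(BJ)/def2-SVP in the gas phase was 4.8 kcal/mol too low. The path has a reaction energy of 4.9 kcal/mol at ωB97M-V/def2-TZVP//B3LYP-D3(BJ)/def2-SVP in the gas phase, in electronic energy, between the minima at the two ends of the path. The same path also shows a reaction energy of 12.1 kcal/mol at B3LYP-D3(BJ)/def2-SVP in the gas phase, in electronic energy, between the minima at the two ends of the path.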